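How high is the barrier for carrying one ring past the other in this amide? Here is the drawing: `C1CCCN1S(c1ccc(cc1)N[C:12](=[O:8])[c:1]1[n:4]c[cH:2][n:6]1-[c:10]1[c:7](ccc[cH:5]1)C(F)([F:11])F)(=O)=O` The moving part is N6-C10, the bond joining the imidazole nitrogen to the phenyl ring. The step is the passage of two joined aromatic rings through a common plane. Next to the axis, C2 bears a hydrogen, C1 bears an acyl carbon, C5 bears a hydrogen and C7 bears a trifluoromethyl group The amide nitrogen carries a second phenyl ring, and that ring carries a sulfonyl group bound to the nitrogen of a pyrrolidine. Behind both energies and geometries stands OrbMol v2, a neural network potential.

Working from the drawing alone, the forecaster saw that the amide at C1 and the trifluoromethyl group at C7 lay on opposite faces and could not share a plane, and that little conjugation was on offer to pull the rings flat, so the rings were pictured almost square, tipped a little as the two groups leaned apart. The chosen passage looked like the easier of the two, because each large group met a hydrogen: the trifluoromethyl group on C7 went past H2 on C2, and the amide on C1 went past H5 on C5. The five-membered ring splayed its substituents outward and opened those gaps, yet F11 still had to press against H2 while C12 crowded H5. Some relief seemed available, since the amide could twist out of the imidazole plane at the cost of its conjugation, the outer angles at N6 and C10 could open, and the trifluoromethyl group could rotate to let one fluorine straddle the contact. The forecaster finally priced the passage as a pair of moderate clashes plus the lost amide conjugation, offset a little by conjugation gained between the rings.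

Now for what the calculation found. Gas-phase electronic energy is meant, measured from the first minimum, except where stated. The passage costs a barrier of 20.0 kcal/mol in electronic energy and a free energy barrier of 21.3 kcal/mol at 298 K (low modes after Grimme). The barrier belongs to one initial conformer. For the barrier in electronic energy the forecast stood at 14.0 kcal/mol, 6.0 kcal/mol too low.

Geometry next. In the starting form the angle between the two ring planes is about 90°, at the top of the barrier 6°, in the final form about 90°. The guess for the twist at the start, 78°, lay about 12° too narrow. At the top of the barrier C1 faces C5 and C2 faces C7. The torsion C1-N6-C10-C7 measures 169° at the top of the barrier. Where C1 passes C5, O8···H5 closes to 1.92 Å at the top of the barrier. Where C2 passes C7, the nearest approach is H2···F11 at 2.04 Å. N6-C10 passes from 1.43 Å through 1.45 Å at the top of the barrier to 1.43 Å. In the starting form the angle C2-N6-C10 is 125°, at the top of the barrier 126°, in the final form 125°. A turn about C12-C1 comes with the motion.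

The potential imitates ωB97M-V/def2-TZVPD. The end lies at 0.2 kcal/mol in electronic energy against the start, which counts as level. In free energy at 298 K, the end minus the start is -0.2 kcal/mol. The passage with C1 facing C7 was not computed.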